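I look for the ring of atoms in which the bonds change, and the drawn step is where to find it: `COc1ccc(/[CH:1]=[CH:6]/[CH2:7][Se@@:5](C)=[O:2])cc1>>COc1ccc([C@H:1]([CH:6]=[CH2:7])[O:2][Se:5]C)cc1`. At the transition state the reacting atoms form a ring of five atoms: C1, C6, C7, Se5 and O2. On the left, Se5 carries O2, a methyl group and C7. C7 is bonded to the alkene carbon C6, and the other alkene carbon, C1, carries the aryl ring with its methoxy group. On the right, O2 is bonded to both C1 and Se5, and C6 and C7 form a vinyl group on C1. For a chemist drawing arrows, the changes are plain. C1-O2 forms and C7-Se5 breaks. C6-C7 rises to a double bond. C1-C6 drops to a single bond, and so does Se5-O2.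

The step drawn here, read from left to right, is a [2,3]-sigmatropic rearrangement of an allylic sulfoxide or selenoxide (the Mislow-Evans type).

The saddle point and the minima on both sides were optimised at B3LYP-D3(BJ)/def2-SVP, and each other level here is a single point on those geometries. What does changing the level do to the barrier of this step? How high is that barrier at each level? And what energy separates the two ends of the step?

Barriers are counted from the reactant at its lowest located minimum; unless something else is named they are given in electronic energy, in the gas phase, at B3LYP-D3(BJ)/def2-SVP.

Take the basis set to begin with: with B3LYP-D3(BJ)/def2-SVP as the reference, B3LYP-D3(BJ)/6-31G(d)//B3LYP-D3(BJ)/def2-SVP moves the barrier, counted from the reactant at its lowest located minimum, by no more than 0.7 kcal/mol, which counts as about the same, in electronic energy in the gas phase. Then comes the change in the other part of the level's name: with B3LYP-D3(BJ)/def2-SVP as the reference, PBE0-D3(BJ)/def2-SVP//B3LYP-D3(BJ)/def2-SVP gives a barrier, counted from the reactant at its lowest located minimum, that is 4.0 kcal/mol higher, in electronic energy in the gas phase. The dispersion term is a separate item: at B3LYP-D3(BJ)/def2-SVP, in electronic energy, the D3(BJ) dispersion term lowers the barrier, counted from the reactant at its lowest located minimum, by 1.4 kcal/mol.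

Now the barriers themselves, beginning at the level of the optimisation, where the step has a barrier above the reactant at its lowest located minimum, in electronic energy at B3LYP-D3(BJ)/def2-SVP in the gas phase that comes to 9.1 kcal/mol. The change of basis set brings a barrier above the reactant at its lowest located minimum, in electronic energy at B3LYP-D3(BJ)/6-31G(d)//B3LYP-D3(BJ)/def2-SVP in the gas phase that comes to 9.8 kcal/mol. The change of name on the same basis set brings a barrier above the reactant at its lowest located minimum, in electronic energy at PBE0-D3(BJ)/def2-SVP//B3LYP-D3(BJ)/def2-SVP in the gas phase that comes to 13.1 kcal/mol. With the dispersion term left off, the step has a barrier above the reactant at its lowest located minimum, in electronic energy at B3LYP/def2-SVP//B3LYP-D3(BJ)/def2-SVP in the gas phase that comes to 10.5 kcal/mol.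

The two ends of the step come next, in the same sequence. The level of the optimisation shows a -13.5 kcal/mol reaction energy between the reactant and the product, each at its lowest located minimum, in electronic energy at B3LYP-D3(BJ)/def2-SVP in the gas phase. The change of basis set brings a -12.6 kcal/mol reaction energy between the reactant and the product, each at its lowest located minimum, in electronic energy at B3LYP-D3(BJ)/6-31G(d)//B3LYP-D3(BJ)/def2-SVP in the gas phase. The change of name brings a -12.3 kcal/mol reaction energy between the reactant and the product, each at its lowest located minimum, in electronic energy at PBE0-D3(BJ)/def2-SVP//B3LYP-D3(BJ)/def2-SVP in the gas phase. With the dispersion term left off, the step shows a -13.5 kcal/mol reaction energy between the reactant and the product, each at its lowest located minimum, in electronic energy at B3LYP/def2-SVP//B3LYP-D3(BJ)/def2-SVP in the gas phase.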